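What can be read off the drawings? The two cations, `[CH2:2]=[CH:9][C+]([CH:4]=[CH2:1])c1ccccc1` and `[CH2:2]=[CH:9][C+]([CH:4]=[CH2:1])C(C)(C)C`, share an open chain with a vinyl arm on each side of the cationic carbon. That carbon carries the one group that differs: a phenyl group in one member, a tert-butyl group in the other. It is bonded to C4 and C9, and the change therefore sits on the central atom of the reacting chain. The step for the phenyl member is `c1ccc([C+]([CH:9]=[CH2:2])[CH:4]=[CH2:1])cc1>>c1ccc(C2=[CH:4][CH2:1][CH2:2][CH+:9]2)cc1`, and the tert-butyl member has the same labels. C2-C1 forms, while C2-C9 and C4-C1 drop to single bonds and the bond from the central carbon to C4 rises to a double bond. The products, `C1=C(c2ccccc2)[CH+]CC1` and `CC(C)(C)C1=CCC[CH+]1`, each have a five-membered ring.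

What should the group do to the barrier? The forecaster reasoned that the central carbon would bear charge in the open cation. It expected the phenyl group to spread that charge into its ring and so to stabilise the reactant strongly. The forecaster pictured the charge migrating toward C9 and C4, and it expected the phenyl help to be much diminished at the transition state. The phenyl group should thus lower the starting point more than the transition state, which should raise the barrier. The forecaster thought the tert-butyl group would stabilise the open cation only weakly, and it expected less to lose on the way up. It expected part of the phenyl help to persist at the transition state. The forecaster concluded that the tert-butyl member would have the lower barrier, and it judged how wide the gap would be.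

Energies are given in electronic energy at ωB97M-V/def2-TZVP//B3LYP-D3(BJ)/def2-SVP in the gas phase, unless something else is named, and a barrier is counted from the reactant at its lowest located minimum. On the direction of the effect, the blind forecast that the tert-butyl member would have the lower barrier holds: the barrier in electronic energy above the reactant at its lowest located minimum at ωB97M-V/def2-TZVP//B3LYP-D3(BJ)/def2-SVP in the gas phase for the tert-butyl member, 6.7 kcal/mol, is lower than that for the phenyl member, 11.4 kcal/mol. The blind forecast of 5.0 kcal/mol for the gap by which the tert-butyl member would lie below the other, both barriers taken in electronic energy above the reactant at its lowest located minimum at ωB97M-V/def2-TZVP//B3LYP-D3(BJ)/def2-SVP in the gas phase, came out 0.3 kcal/mol too large, which counts as a hit. Going from one member to the other, the barrier in electronic energy above the reactant at its lowest located minimum at ωB97M-V/def2-TZVP//B3LYP-D3(BJ)/def2-SVP in the gas phase of the phenyl member lies 4.7 kcal/mol above that of the tert-butyl member. The barriers can also be read at the level of the geometries. The barrier in electronic energy above the reactant at its lowest located minimum at B3LYP-D3(BJ)/def2-SVP in the gas phase for the phenyl member, 13.9 kcal/mol, is higher than that for the tert-butyl member, 7.8 kcal/mol.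

A barrier alone says nothing about the structure at the top. What does each transition state look like? By bond order is meant the Wiberg bond order in the IAO basis, at B3LYP-D3(BJ)/def2-SVP. C2-C1 is the bond that forms, and the thing to ask of it is how far it has come. The share of its change in bond order that C2-C1 has made at the transition state of the tert-butyl member, 32%, is smaller than that at the transition state of the phenyl member, 40%. What separates the two ends at that point? C2-C1 at the transition state of the tert-butyl member, 2.22 Å, is longer than that bond at the transition state of the phenyl member, 2.12 Å. Where does each transition state stand between reactant and product? The transition state of the tert-butyl member is early, and the transition state of the phenyl member is central. Where does the step end? The reaction energy in electronic energy between the separate, relaxed molecules of the two sides at ωB97M-V/def2-TZVP//B3LYP-D3(BJ)/def2-SVP in the gas phase for the phenyl member, -13.9 kcal/mol, is higher than that for the tert-butyl member, -22.2 kcal/mol. Does the distance at the transition state go along with the barrier here? In this pair the lower barrier in electronic energy above the reactant at its lowest located minimum at ωB97M-V/def2-TZVP//B3LYP-D3(BJ)/def2-SVP in the gas phase goes with the longer C2-C1 distance at the transition state.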